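Two bonds have to be made in `C[CH:2]=[N+:7]=[N-:3].CS[CH:8]=[CH2:1]>>CS[C@@H:8]1[C@@H:2](C)[N:7]=[N:3][CH2:1]1`: C2-C8 and N3-C1. As drawn, from left to right, this step is a 1,3-dipolar cycloaddition of a diazo compound to an alkene.

On the left stands diazoethane, a chain of three heavy atoms at its reacting end: C2, N7 and N3. C2 carries a methyl group and one hydrogen, and it is drawn with a double bond to N7. N7 is the middle atom of the chain and bears a formal plus charge. It has a double bond to N3, the end atom, which bears a formal minus charge. The partner is methyl vinyl sulfide, whose double bond lies between C8 and C1. C8 carries the sulfur, with its methyl group, and one hydrogen. C1 is a methylene end with two hydrogens.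

The new bonds join the two ends of the chain to the two ends of the alkene. C2, the carbon with the methyl group, is joined to C8, the carbon with the sulfur. N3, the end nitrogen, is joined to C1, the methylene end. Two drawn double bonds give way to make this possible: C2-N7 drops to a single bond, and C8-C1 drops to a single bond. N7-N3 is drawn as a double bond on both sides of the arrow, and the formal charges on N7 and N3 are absent from the drawing of the product. Every atom of both molecules is in the product.

What is new is a five-membered ring of two nitrogens and three carbons, with the nitrogen-nitrogen double bond inside it. Its neighbouring ring carbons C2 and C8 carry the methyl group and the methylthio group, and both are now stereocentres, drawn with a defined configuration.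

Counted from the separated molecules; in this class two molecules meet at the saddle point; all at B3LYP-D3(BJ)/def2-SVP, geometries and harmonic frequencies too, as ideal gases at 298.15 K and 1 atm each. The Gibbs free energy of activation is the electronic barrier plus the changes in zero-point energy and thermal enthalpy, plus the entropy term, which is minus the temperature times the change in entropy. 10.1 kcal/mol in electronic energy, 24.8 kcal/mol in free energy: a correction of +14.7 kcal/mol. The entropy term alone comes to +13.9 kcal/mol: at the saddle point two molecules move as one unit, and free motion has turned into vibration. Over 641 counted reactions of the class: a median of +14.4 kcal/mol, +13.4 kcal/mol to +15.5 kcal/mol for four in five; here it lies inside that range. For a further reaction of the class: its electronic barrier plus 14.4 kcal/mol, margin 1.1 kcal/mol: enough in at least four of five counted reactions. Here: 10.1 kcal/mol plus 14.4 kcal/mol makes 24.5 kcal/mol, against 24.8 kcal/mol computed: 0.3 kcal/mol apart, inside the margin.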